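What does the step `[CH2:2]=[O+:5][O-:8].COc1ccccc1[CH:9]=[CH2:3]>>COc1ccccc1[C@@H:9]1[O:8][O:5][CH2:2][CH2:3]1` make and unmake at its labelled atoms? The step drawn here, read from left to right, is a 1,3-dipolar cycloaddition of a carbonyl oxide to an alkene. C2-C3 and O8-C9 are the bonds that have to be made, and both are new on the product side. No bond is gone outright as drawn: C2-O5 drops to a single bond, and C3-C9 drops to a single bond. On the left stands `[CH2:2]=[O+:5][O-:8]`, the carbonyl oxide, a chain of C2, O5 and O8 with a formal positive charge on O5 and a formal negative charge on O8. C2 carries two hydrogens and no other group. Its partner `[CH2:3]=[CH:9]c1ccccc1OC` is an alkene on a benzene ring: C3 is the methylene end, with two hydrogens, and C9 carries one hydrogen and the ring. A methoxy group stands on the ring carbon next to the one bonded to C9. On the right stands `COc1ccccc1[C@H:9]1[CH2:3][CH2:2][O:5][O:8]1`, a neutral molecule with a five-membered ring of two neighbouring oxygen atoms and three carbon atoms. The formal charges on O5 and O8 are gone. C2 and C3 are now methylene groups, and C9, which keeps its hydrogen and its aromatic ring, is a stereocentre, drawn as one enantiomer. The geometries come from B3LYP-D3(BJ)/def2-SVP and stay the same at both levels; each reaction energy is taken between the separate, relaxed molecules of the two sides; the comparison is of electronic energies in the gas phase. The reaction energy of this step is -67.7 kcal/mol at B3LYP-D3(BJ)/def2-SVP, -72.2 kcal/mol at ωB97M-V/def2-TZVP; that is a shift of -4.5 kcal/mol. In this class, with 241 steps counted, the same change of level shifts the reaction energy by -4.2 kcal/mol in the median, by -5.1 kcal/mol to -3.0 kcal/mol in eight of ten; this step, one of those counted, lies inside that span. Given a further step of the class, the estimate of the reaction energy at ωB97M-V/def2-TZVP is the value at B3LYP-D3(BJ)/def2-SVP less 4.2 kcal/mol; the margin is 1.2 kcal/mol, as far as that span reaches from the median; the margin is on the shift between the two levels alone, not on how accurate either level is. Worked on this step, -67.7 kcal/mol less 4.2 kcal/mol makes -71.9 kcal/mol, against -72.2 kcal/mol at ωB97M-V/def2-TZVP, a gap of 0.3 kcal/mol, inside the margin.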